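Which number is "the barrier" for this ring losing hydrogen, when one saddle point can be quoted in so many ways?

Let us start with what the drawing tells us. In `CN1[CH2:7][CH:3]=[CH:6][CH2:8]1` a ring of five atoms carries a methyl group on its nitrogen, and C7 and C8 are the two ring carbons next to that nitrogen. C7 holds H7, C8 holds H8, and between them lie C3 and C6, joined by a double bond. The products are `Cn1[cH:7][cH:3][cH:6][cH:8]1` and `[H][H]`. H7-C7 and C8-H8 break, H7-H8 forms, C7-C3 and C6-C8 rise to double bonds, and C3-C6 drops to a single bond.

From these structures one would expect a single cyclic transition state, with both bonds to carbon stretching in unison. The forecaster reasoned that the nitrogen lone pair would weaken those bonds and bring the barrier under that of an all-carbon diene. It argued that breaking two bonds at once for one new bond should still be costly. For the overall energy, the forecaster judged that the two lost bonds would nearly cancel against the one new bond and the new aromatic ring. It expected the products to sit above the reactant.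

Now we need numbers, and one agreement comes ahead of them: unless something else is named, an energy here is an electronic energy at ωB97M-V/def2-TZVP on geometries from B3LYP-D3(BJ)/def2-SVP in the gas phase, and a barrier is counted from the reactant at its lowest located minimum. On that footing the calculation gives a barrier of 47.4 kcal/mol in electronic energy above the reactant at its lowest located minimum at ωB97M-V/def2-TZVP//B3LYP-D3(BJ)/def2-SVP in the gas phase. The blind forecast of 42.0 kcal/mol for the barrier in electronic energy above the reactant at its lowest located minimum at ωB97M-V/def2-TZVP//B3LYP-D3(BJ)/def2-SVP in the gas phase lies 5.4 kcal/mol under the calculated value. Between the two ends of the reaction, the computed picture holds a reaction energy in electronic energy between the separate, relaxed molecules of the two sides at ωB97M-V/def2-TZVP//B3LYP-D3(BJ)/def2-SVP in the gas phase that comes to 5.3 kcal/mol. The blind forecast of 2.0 kcal/mol for the reaction energy in electronic energy between the separate, relaxed molecules of the two sides at ωB97M-V/def2-TZVP//B3LYP-D3(BJ)/def2-SVP in the gas phase lies 3.3 kcal/mol under the calculated value.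

Now let us walk through the kinds of energy, one at a time, beginning from that bare electronic value. Zero-point energy is the vibrational energy that every molecule keeps even at absolute zero. With that term included, the step has a barrier of 43.0 kcal/mol in electronic energy with zero-point energy above the reactant at its lowest located minimum at ωB97M-V/def2-TZVP//B3LYP-D3(BJ)/def2-SVP in the gas phase. Enthalpy comes next, with a barrier of 42.5 kcal/mol in enthalpy above the reactant at its lowest located minimum at ωB97M-V/def2-TZVP//B3LYP-D3(BJ)/def2-SVP in the gas phase. Turning to free energy, we meet a barrier of 43.5 kcal/mol in free energy (harmonic, 1 atm) above the reactant at its lowest located minimum at ωB97M-V/def2-TZVP//B3LYP-D3(BJ)/def2-SVP in the gas phase. Changing the standard state brings a barrier of 43.5 kcal/mol in free energy (harmonic, 1 M) above the reactant at its lowest located minimum at ωB97M-V/def2-TZVP//B3LYP-D3(BJ)/def2-SVP in the gas phase. Treating the low modes differently gives us a barrier of 43.5 kcal/mol in free energy (low modes after Grimme, 1 atm) above the reactant at its lowest located minimum at ωB97M-V/def2-TZVP//B3LYP-D3(BJ)/def2-SVP in the gas phase. With both changes in place, the step has a barrier of 43.5 kcal/mol in free energy (low modes after Grimme, 1 M) above the reactant at its lowest located minimum at ωB97M-V/def2-TZVP//B3LYP-D3(BJ)/def2-SVP in the gas phase.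

The same walk can also be told as shifts on the functional of the geometries. Going from electronic energy to electronic energy with zero-point energy at B3LYP-D3(BJ)/def2-SVP in the gas phase lowers the barrier, counted from the reactant at its lowest located minimum, by 4.4 kcal/mol. Going from electronic energy to enthalpy at B3LYP-D3(BJ)/def2-SVP in the gas phase lowers the barrier, counted from the reactant at its lowest located minimum, by 4.9 kcal/mol. Going from electronic energy to free energy (harmonic, 1 atm) at B3LYP-D3(BJ)/def2-SVP in the gas phase lowers the barrier, counted from the reactant at its lowest located minimum, by 3.9 kcal/mol.

Next, keep the geometries and change the method. With the saddle point and the minima on both sides kept as optimised at B3LYP-D3(BJ)/def2-SVP, the barrier in electronic energy above the reactant at its lowest located minimum in the gas phase comes to 45.2 kcal/mol at B3LYP-D3(BJ)/def2-SVP, 48.1 kcal/mol at M06-2X/def2-TZVP, 48.4 kcal/mol at ωB97X-D/def2-SVP and 47.4 kcal/mol at ωB97M-V/def2-TZVP. Two of these can be set against the starting point. In electronic energy in the gas phase, the change from B3LYP-D3(BJ)/def2-SVP to M06-2X/def2-TZVP//B3LYP-D3(BJ)/def2-SVP raises the barrier, counted from the reactant at its lowest located minimum, by 2.9 kcal/mol. In electronic energy in the gas phase, the change from B3LYP-D3(BJ)/def2-SVP to ωB97X-D/def2-SVP//B3LYP-D3(BJ)/def2-SVP raises the barrier, counted from the reactant at its lowest located minimum, by 3.2 kcal/mol.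

The medium is the last thing to vary. Going from the gas phase to a conductor-like polarizable continuum model of acetonitrile at B3LYP-D3(BJ)/def2-SVP, in electronic energy, lowers the barrier, counted from the reactant at its lowest located minimum, by 1.3 kcal/mol, and going from the gas phase to the SMD (solvation model based on density) continuum model of acetonitrile at B3LYP-D3(BJ)/def2-SVP, in electronic energy, lowers the barrier, counted from the reactant at its lowest located minimum, by 1.2 kcal/mol. For the second solvent, going from the gas phase to a conductor-like polarizable continuum model of toluene at B3LYP-D3(BJ)/def2-SVP, in electronic energy, moves the barrier, counted from the reactant at its lowest located minimum, by 0.7 kcal/mol, which counts as about the same, and going from the gas phase to the SMD (solvation model based on density) continuum model of toluene at B3LYP-D3(BJ)/def2-SVP, in electronic energy, moves the barrier, counted from the reactant at its lowest located minimum, by 0.4 kcal/mol, which counts as about the same.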